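What changes in the step `[H]/[N:6]=[C:7](/C)CC.C[CH2:4][CH2:3][NH2:2]>>[NH:2]=[CH2:3].CC[C:7](C)([NH2:6])[CH2:4]C`, between which atoms, and what barrier does the step carry?

The imine carbon C7 of `[H]/[N:6]=[C:7](/C)CC` bears a methyl group and an ethyl group and is doubly bonded to N6, and N6 bears one hydrogen. The partner `C[CH2:4][CH2:3][NH2:2]` is propylamine: N2 bears two hydrogens, H2 among them, and stands on the methylene carbon C3; C3 is bonded to a second methylene carbon, C4, which carries the terminal methyl group. Both molecules are neutral open chains. Its class: steps of two public data sets, computed anew, in which bonds between the same elements form, break and change their order in the same pattern.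

The step takes the amine apart at two places. The C3-C4 bond breaks, and C4, with its methyl group, passes to C7, where the new bond C4-C7 forms. The N2-H2 bond breaks as well, and H2 passes to N6, where the new bond H2-N6 forms. Two bonds form and two break. In the same step C3-N2 rises to a double bond and C7-N6 drops to a single bond. At the saddle point the reacting atoms form a ring of six atoms, running from C4 through C7, N6, H2, N2 and C3 back to C4.

One product is methanimine, `[CH2:3]=[NH:2]`: C3 now bears two hydrogens and a double bond to N2, and N2 bears one hydrogen. The other is the amine `CC[C:7](C)([NH2:6])[CH2:4]C`: C7 now bears the methyl group, two ethyl groups and the amino group of N6.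

Geometries from B3LYP-D3(BJ)/def2-SVP; on them electronic energies in the gas phase, barriers from the separated molecules. -9.2 kcal/mol: by so much this step's barrier moves from B3LYP/def2-SVP, 80.7 kcal/mol, to B3LYP-D3(BJ)/def2-SVP, 71.5 kcal/mol. The class's own record, 88 steps computed alike: a median move of -7.2 kcal/mol, eight of ten from -8.4 kcal/mol to -5.7 kcal/mol: this step lies under the lower end of that span. Add the class's median to a barrier at B3LYP/def2-SVP: in eight of ten or more of these steps the sum lay within 1.5 kcal/mol of the barrier at B3LYP-D3(BJ)/def2-SVP; on a next step of the class allow for as much. For this step the sum did not come within the allowance: 73.5 kcal/mol, 2.0 kcal/mol from its barrier at B3LYP-D3(BJ)/def2-SVP; without the median added the miss is 9.2 kcal/mol; this step is itself among the 88 steps counted.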